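On the board we have `N#Cc1cccc([C:2]#[N+:9][O-:7])c1.CO[C:1]#[CH:8]>>CO[c:1]1[c:2](-c2cccc(C#N)c2)[n:9][o:7][cH:8]1`, and we begin with what sits on the reacting atoms. On the alkyne, C1 carries the methoxy group and C8 carries a hydrogen. On the other partner, C2 carries a benzene ring with a cyano group on it, and C2 is bonded to N9, which bears a formal positive charge. N9 is bonded to O7, which bears a formal negative charge. The two new bonds are C2-C1 and O7-C8. The product has a five-membered ring.

The step drawn here, read from left to right, is a 1,3-dipolar cycloaddition of a nitrile oxide to an alkyne.

Let us take the forecaster's reading of these structures. The forecaster reasoned that the methoxy oxygen pushes electron density onto C8. The forecaster judged C8 the electron-rich end of the alkyne and C1 the electron-poor end. The forecaster reasoned that C2 is the electrophilic end of the nitrile oxide and O7 the nucleophilic end. The forecaster concluded that the pairing drawn is mismatched. The forecaster expected a barrier noticeably above that of a well-matched pairing. For the overall energy change, the forecaster reasoned that turning two triple bonds into an aromatic ring should be strongly exothermic.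

We need a height now, and a convention for it: the level is ωB97M-V/def2-TZVP//B3LYP-D3(BJ)/def2-SVP in the gas phase and the energies are given in electronic energy, unless something else is named; a barrier is counted from the separated molecules. The calculation gives a 15.1 kcal/mol barrier in electronic energy above the separated molecules at ωB97M-V/def2-TZVP//B3LYP-D3(BJ)/def2-SVP in the gas phase. The blind forecast of 15.0 kcal/mol for the barrier in electronic energy above the separated molecules at ωB97M-V/def2-TZVP//B3LYP-D3(BJ)/def2-SVP in the gas phase lies 0.1 kcal/mol under the calculated value and counts as a hit.

Where do we count from? The partners also form a complex, and from that zero we find a 20.9 kcal/mol barrier in electronic energy above the complex of the two partners at ωB97M-V/def2-TZVP//B3LYP-D3(BJ)/def2-SVP in the gas phase. The distance between the two zeros is worth writing down. Counted from the complex of the two partners the barrier in electronic energy at B3LYP-D3(BJ)/def2-SVP in the gas phase is 8.2 kcal/mol higher than counted from the separated molecules. Keep basis-set superposition in mind: with a double-zeta basis, partners that sit close use each other's basis functions, so the complex and the saddle point both come out a few kcal/mol too low relative to the separated molecules.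

Next we keep the geometries and change the method. With the saddle point and the minima on both sides kept as optimised at B3LYP-D3(BJ)/def2-SVP, the barrier in electronic energy above the separated molecules in the gas phase comes to 10.2 kcal/mol at B3LYP-D3(BJ)/def2-SVP, 8.3 kcal/mol at B3LYP-D3(BJ)/6-31G(d), 18.7 kcal/mol at M06-2X/def2-TZVP, 13.4 kcal/mol at PBE0-D3(BJ)/def2-TZVP and 15.1 kcal/mol at ωB97M-V/def2-TZVP. Marking the shifts on the board, set against B3LYP-D3(BJ)/def2-SVP, B3LYP-D3(BJ)/6-31G(d)//B3LYP-D3(BJ)/def2-SVP lowers the barrier, counted from the separated molecules, by 1.9 kcal/mol, both in electronic energy in the gas phase. Two further marks go beside it: set against B3LYP-D3(BJ)/def2-SVP, PBE0-D3(BJ)/def2-TZVP//B3LYP-D3(BJ)/def2-SVP raises the barrier, counted from the separated molecules, by 3.2 kcal/mol, both in electronic energy in the gas phase, and set against B3LYP-D3(BJ)/def2-SVP, M06-2X/def2-TZVP//B3LYP-D3(BJ)/def2-SVP raises the barrier, counted from the separated molecules, by 8.5 kcal/mol, both in electronic energy in the gas phase.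

Last we surround the molecules with a continuum. Going from the gas phase to a conductor-like polarizable continuum model of toluene at B3LYP-D3(BJ)/def2-SVP, in electronic energy, raises the barrier, counted from the separated molecules, by 1.9 kcal/mol, and going from the gas phase to the SMD (solvation model based on density) continuum model of toluene at B3LYP-D3(BJ)/def2-SVP, in electronic energy, raises the barrier, counted from the separated molecules, by 2.0 kcal/mol. On the next line of the board, going from the gas phase to a conductor-like polarizable continuum model of acetonitrile at B3LYP-D3(BJ)/def2-SVP, in electronic energy, raises the barrier, counted from the separated molecules, by 3.4 kcal/mol, and going from the gas phase to the SMD (solvation model based on density) continuum model of acetonitrile at B3LYP-D3(BJ)/def2-SVP, in electronic energy, raises the barrier, counted from the separated molecules, by 3.3 kcal/mol.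

Now we follow the step to its end. We write a reaction energy in electronic energy between the minima at the two ends of the path at B3LYP-D3(BJ)/def2-SVP in the gas phase that comes to -78.4 kcal/mol. We add a reaction energy in electronic energy between the minima at the two ends of the path at ωB97M-V/def2-TZVP//B3LYP-D3(BJ)/def2-SVP in the gas phase that comes to -83.5 kcal/mol. We close with a reaction energy in electronic energy between the separate, relaxed molecules of the two sides at ωB97M-V/def2-TZVP//B3LYP-D3(BJ)/def2-SVP in the gas phase that comes to -89.3 kcal/mol. The blind forecast of -72.0 kcal/mol for the reaction energy in electronic energy between the separate, relaxed molecules of the two sides at ωB97M-V/def2-TZVP//B3LYP-D3(BJ)/def2-SVP in the gas phase lies 17.3 kcal/mol over the calculated value.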